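`C[C@H:6]1[N:7]=[N:8][CH2:3][CH:2]=[C:5]1C(=O)C(F)(F)F>>C/[CH:6]=[C:5](/C(=O)C(F)(F)F)[CH:2]=[CH2:3].[N:7]#[N:8]`

`C[Si](C)(C)C[C:5]1=[CH:2][CH2:3][N:8]=[N:7][C@H:6]1C>>C[Si](C)(C)C/[C:5](=[CH:6]/C)[CH:2]=[CH2:3].[N:7]#[N:8]`

The two reactions drawn here belong to one class: read from left to right, each is a retro-Diels-Alder loss of dinitrogen from a 3,6-dihydropyridazine to a diene.

In the trifluoroacetyl member and the (trimethylsilyl)methyl member alike, the ring that reacts is the same. Each reactant is a six-membered ring of four carbon atoms and two adjacent nitrogen atoms, with one carbon-carbon double bond and one nitrogen-nitrogen double bond. Going round the ring, the atoms run C6, N7, N8, C3, C2, C5 and back to C6. C6 bears a methyl group and a hydrogen, C3 is a methylene, and C2 bears a hydrogen. Two bonds break in each reaction: C6-N7 and C3-N8. No bond forms between atoms that start unbonded. Along the ring, C5-C2 drops to a single bond, C6-C5 rises to a double bond, C2-C3 rises to a double bond, and N8-N7 rises to a triple bond. The one group that differs stands on C5: a trifluoroacetyl group, bound through its carbonyl carbon, in the trifluoroacetyl member, and a (trimethylsilyl)methyl group, bound through its methylene carbon, in the (trimethylsilyl)methyl member. Neither breaking bond touches C5, which is the direct neighbour of C6, an atom that loses its bond to N7. The products are dinitrogen, from N7 and N8, and an open-chain diene that keeps the varied group on C5 and the methyl group on C6.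

The two barriers have the same kind of zero: the reactant at its lowest located minimum; every barrier below is computed at B3LYP-D3(BJ)/def2-SVP in the gas phase; no structure is optimised anew for the other kind of energy: geometries and harmonic frequencies are those of B3LYP-D3(BJ)/def2-SVP; no lower barrier is named where the two lie within 1.0 kcal/mol; the free energies are for 298.15 K, each molecule taken as an ideal gas at 1 atm.

In electronic energy, the trifluoroacetyl member has a barrier of 10.7 kcal/mol and the (trimethylsilyl)methyl member one of 13.0 kcal/mol; the trifluoroacetyl member's is the lower by 2.3 kcal/mol.

The trifluoroacetyl member comes to a barrier of 9.0 kcal/mol in free energy, the (trimethylsilyl)methyl member to one of 11.1 kcal/mol: the trifluoroacetyl member has the lower barrier, by 2.1 kcal/mol.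

The change from electronic energy to free energy moves the trifluoroacetyl member's barrier by -1.7 kcal/mol and the (trimethylsilyl)methyl member's by -1.9 kcal/mol: the gap (the (trimethylsilyl)methyl member's barrier less the trifluoroacetyl member's) goes from +2.3 kcal/mol to +2.1 kcal/mol and so moves by 0.2 kcal/mol.

For the 315 pairs counted in this class, which 253 reactions make up, the median size of a barrier's move is 1.8 kcal/mol, that of a gap's move 0.4 kcal/mol; 0.7 kcal/mol or less is the move of eight gaps in ten; 144 of the pairs have a gap that is called in electronic energy: in free energy the order is kept in 120 of these, turned round in none and too close to call in 24; the count takes in this pair too.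

As for a further pair of this class, the gap in electronic energy carries over to free energy as it is, within 0.7 kcal/mol in eight cases of ten; a single barrier is another matter: its median move, 1.8 kcal/mol, is at least twice the gap's, 0.4 kcal/mol; none of these numbers says how accurate the harmonic treatment is.

This pair's gap moves by 0.2 kcal/mol, within the allowance of 0.7 kcal/mol; the trifluoroacetyl member has the lower barrier in electronic energy and in free energy alike: the order holds.

How often such an estimate holds was counted on some computed cases of the class; for further cases it may hold less often.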